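Question: what changes, bond by bond, between the two sides of `C[C@H:5]1[CH:3]=[C:8](c2cc(F)cc(F)c2)[CH2:1][C:4]1=[O:6]>>C/[CH:5]=[CH:3]/[C:8](c1cc(F)cc(F)c1)=[CH2:1].[C-:4]#[O+:6]`, and how are those two sides related in the calculation? Answer: the left side is a single molecule, a cyclic ketone with a five-membered ring. Its carbonyl carbon C4 bears O6 and is bonded to C5 and C1. C5 carries a methyl group and one hydrogen and is the one stereocentre drawn, while C1 is a methylene carbon. C8 carries a phenyl ring with two fluorine atoms meta to each other, and C3-C8 is the double bond of the ring, with one hydrogen on C3. The right side is two molecules: an open-chain diene and carbon monoxide. As drawn, from left to right, this step is a cheletropic loss of carbon monoxide from a cyclic ketone to a diene. Two bonds break, C5-C4 and C1-C4, and C4 ends up bonded to O6 alone. No new bond joins two atoms that are unbonded on the left side. C5-C3 rises to a double bond, drawn trans, with the methyl group on C5 across from C8. C8-C1 rises to a double bond, and C1 becomes the methylene end of the diene. C3-C8 drops to a single bond, the link between the two double bonds of the diene. C4-O6 rises to a triple bond, with a formal negative charge on C4 and a formal positive charge on O6. The stereocentre at C5 is gone on the right side, where C5 is a carbon of a double bond. Both reaction energies are taken between the separate, relaxed molecules of the two sides, the reactant side's energy being taken off the product side's; the class is one in which one molecule becomes two; geometries, harmonic frequencies and energies are all computed at B3LYP-D3(BJ)/def2-SVP in the gas phase; each species counts as an ideal gas at 1 atm, 298.15 K. In electronic energy the reaction energy is 30.2 kcal/mol, in free energy 15.3 kcal/mol: this step's correction comes to -14.9 kcal/mol. -12.2 kcal/mol is the entropy term by itself: splitting one molecule into two trades vibration for translation and rotation; zero-point energy and thermal enthalpy make up the other -2.7 kcal/mol of the correction. Over all 8,144 computed steps in which one molecule becomes two, whatever their class, none larger than 24 non-hydrogen atoms, the corrections centre on a median of -15.1 kcal/mol, with four in five between -17.1 kcal/mol and -13.3 kcal/mol; where no class is known, take 15.1 kcal/mol off the electronic reaction energy and keep a margin of 2.0 kcal/mol. That margin comes from the steps counted, most of which lose a small molecule, and does not hold for every class: many steps that split a molecule take off about 18 kcal/mol. In this one class 454 steps are counted: median correction -14.8 kcal/mol, four fifths of them between -15.3 kcal/mol and -14.1 kcal/mol; this step lies inside that range. With the class known, take 14.8 kcal/mol off a further step's electronic reaction energy to get the one in free energy, with a margin of 0.7 kcal/mol (how far that range reaches from its median); a margin here is on the correction alone, not on the reaction energy's own accuracy. For this step the coarser estimate is 15.1 kcal/mol, the computed value 15.3 kcal/mol: 0.2 kcal/mol away, inside the coarser rule's margin of 2.0 kcal/mol. Worked with the class's median, 30.2 kcal/mol less 14.8 kcal/mol comes to 15.4 kcal/mol, 0.1 kcal/mol from the computed 15.3 kcal/mol, inside the class's margin of 0.7 kcal/mol; on this step the class's rule is the closer of the two. On the same geometries the more reliable ωB97M-V/def2-TZVP gives this step an electronic reaction energy of +24.7 kcal/mol.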